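Three of the four atoms that take up new bonds carry a cyano group in the reaction as drawn: `C[C:4](C#N)=[N+:3]=[N-:7].N#C[C:2]#[C:8]C#N>>C[C@:4]1(C#N)[N:3]=[N:7][C:8](C#N)=[C:2]1C#N`. The step drawn here, read from left to right, is a 1,3-dipolar cycloaddition of a diazo compound to an alkyne.

The diazo compound holds its reacting atoms in the chain C4, N3, N7. C4 bears a methyl group and a cyano group and is doubly bonded to N3; N3 carries the formal positive charge, and the terminal N7, bonded to N3 alone, carries the formal negative charge. The carbon-carbon triple bond of the alkyne is C2-C8, and C2 and C8 each bear one cyano group, which makes the two alkyne carbons alike as drawn. Two bonds form: C4-C2 joins the carbon end of the diazo compound to one alkyne carbon, and N7-C8 joins the terminal nitrogen to the other. C4-N3 drops to a single bond, and C2-C8 is drawn double in the product, where neither nitrogen carries a formal charge. The product has a five-membered ring of C4, N3, N7, C8 and C2. With four different neighbours in the product, C4 is drawn as a stereocentre.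

The level is B3LYP-D3(BJ)/def2-SVP throughout, and the kind of energy is electronic; every structure stays as optimised in the gas phase; a solvent model changes the energy alone; a barrier is counted from the separated molecules. This step has a barrier of 10.5 kcal/mol in the gas phase and one of 9.9 kcal/mol in a conductor-like polarizable continuum model of toluene: the change of medium shifts the barrier by -0.6 kcal/mol. Looking at all 739 counted steps of this class, the median of the shifts is +1.0 kcal/mol, and +0.1 kcal/mol to +1.7 kcal/mol is the span of eight in ten; this step, itself counted, lies below that span. For a further step that belongs to this class, the barrier in the gas phase plus 1.0 kcal/mol serves as the estimate of the one in the conductor-like model of toluene; the margin that goes with the estimate is 0.9 kcal/mol, the span's greatest distance from the median; that margin is on the change of medium alone; more than half of the median shift is margin here (0.9 kcal/mol of 1.0 kcal/mol): the direction carries to a further step, the size much less so. On the present step 10.5 kcal/mol plus 1.0 kcal/mol comes out at 11.5 kcal/mol; computed in the conductor-like model of toluene, the barrier is 9.9 kcal/mol, and that leaves 1.6 kcal/mol, outside the margin; the barrier in the gas phase, left as it is, lies 0.6 kcal/mol from the value computed in the conductor-like model of toluene: nearer than the rule's estimate.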